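What happens to the loss of nitrogen from this bicyclic ring when one hydrogen is swapped for a methoxycarbonyloxy group?

Start with that single swap, on one ring carbon of the two-carbon bridge: a hydrogen there gives way to the methoxycarbonyloxy group, and everything else stays as drawn. Here is the hydrogen member reacting: `C[C@@:4]12CC[C@@H:5]([CH:9]=[N:7]1)[N:1]=[N:6]2>>C[C:4]1=[N:7][CH:9]=[CH:5]CC1.[N:1]#[N:6]`. And here is the methoxycarbonyloxy member: `COC(=O)O[C@@H]1C[C@@:4]2(C)[N:7]=[CH:9][C@@H:5]1[N:1]=[N:6]2>>COC(=O)O[C@@H]1C[C:4](C)=[N:7][CH:9]=[CH:5]1.[N:1]#[N:6]`.

Let us read the drawing slowly. C4, which bears the methyl group, and C5 are the two bridgeheads. Three bridges of two atoms join them: N6 and N1, then N7 and C9, then the two ring carbons. The carbon that takes the new group has no label of its own. It is bonded directly to C5, which places the group next to a reacting atom and keeps it off the bonds that break.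

In both members C4-N6 breaks and N1-C5 breaks, and N6 and N1 leave as a nitrogen molecule, with N1-N6 rising to a triple bond. In the ring left behind, C4-N7 rises to a double bond, C5-C9 rises to a double bond, and C9-N7 drops to a single bond.

That leaves some open questions. Does the group alter the barrier? Does the bond at C5, beside the group, stand further along than the bond at C4? What charge does C5 carry? Where does the step end?

For the energies, note that energies are given in electronic energy at ωB97M-V/def2-TZVP//B3LYP-D3(BJ)/def2-SVP in the gas phase, unless something else is named, and a barrier is counted from the reactant at its lowest located minimum. Now the barrier: going from the hydrogen member to the methoxycarbonyloxy member lowers the barrier in electronic energy above the reactant at its lowest located minimum at ωB97M-V/def2-TZVP//B3LYP-D3(BJ)/def2-SVP in the gas phase by 1.1 kcal/mol, from 10.8 kcal/mol to 9.7 kcal/mol.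

Next, look at each transition state, and take your time here. Keep in mind that bond orders are Wiberg bond orders in the IAO basis and charges are IAO charges, at B3LYP-D3(BJ)/def2-SVP. For its place on the path, the transition state is early in both members.

Begin with N1-C5, the breaking bond at the atom beside the group, and set it against C4-N6. At the transition state of the hydrogen member, N1-C5 and C4-N6 are about equally far along, and at the transition state of the methoxycarbonyloxy member, N1-C5 and C4-N6 are about equally far along.

Stay at C5 for a moment, the atom bonded to the carbon bearing the group: the charge on C5 at the transition state of the methoxycarbonyloxy member, -0.13 e, is more negative than that at the transition state of the hydrogen member, -0.10 e. For the other measures of the saddle point, the two members are about the same in the mean share of their change in bond order that the two breaking bonds have made, the charge on C4, the charge on N6, the charge on N1 and the synchronicity, all at the transition state.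

Now go to the end of the step, with the nitrogen molecule gone: the reaction energy in electronic energy between the separate, relaxed molecules of the two sides at ωB97M-V/def2-TZVP//B3LYP-D3(BJ)/def2-SVP in the gas phase for the methoxycarbonyloxy member, -36.5 kcal/mol, is lower than that for the hydrogen member, -34.3 kcal/mol.

One last comparison returns to the barrier: the barrier in electronic energy above the reactant at its lowest located minimum at B3LYP-D3(BJ)/def2-SVP in the gas phase for the hydrogen member, 7.1 kcal/mol, and that for the methoxycarbonyloxy member, 6.2 kcal/mol, are about the same.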